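Working through `C[N:1]([CH2:9][CH:4]=[CH2:5])[C:3](c1ccco1)=[CH2:7]>>C/[N:1]=[C:3](/c1ccco1)[CH2:7][CH2:5][CH:4]=[CH2:9]`, starting with what sits where. N1 is a tertiary amine nitrogen with three carbon groups on it: a methyl group, an allyl arm attached through its methylene C9, and C3. C3 is the inner carbon of a terminal double bond, with C7 as the methylene end, and it also carries a furan ring, joined through the ring carbon next to the oxygen. The reactant is an enamine, with the nitrogen and the furan ring both on C3. In the allyl arm, C9 is bonded to C4, and C4 is double-bonded to the terminal methylene C5.

Now trace the chain C7, C3, N1, C9, C4, C5. It has a double bond at each end and the N1-C9 single bond in the middle. The two end atoms, C7 and C5, are both methylene carbons, and the product as drawn has them bonded to each other. C7-C5 forms and N1-C9 breaks. C3-N1 rises to a double bond and C7-C3 drops to a single bond: the enamine becomes an imine, with the methyl group on N1. C9-C4 rises to a double bond and C4-C5 drops to a single bond, which leaves a new terminal alkene with C9 as its methylene end. The allyl arm has thus gone from nitrogen to carbon, attached now through C5.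

All of this belongs to the same step: one saddle point joins reactant and product, and at that saddle point the reacting atoms form a ring of six atoms, a chair. The ring members are N1, C3, C7, C5, C4 and C9. The furan ring stays on C3 in the product. How high is that saddle point?

No structure was relaxed in a solvent: each number there rests on single points at the gas-phase geometries and is set against the gas phase; energies are electronic, at B3LYP-D3(BJ)/def2-SVP, the barrier counted from the minimum at the reactant end of the path; 0.5 kcal/mol or less counts as about the same. The calculation finds a barrier of 29.6 kcal/mol in the gas phase for this rearrangement. Acetonitrile raises the barrier by 0.5 kcal/mol in the conductor-like model and raises it by 0.2 kcal/mol in SMD: both count as about the same as in the gas phase. The methyl group stays on N1 from reactant to product. Toluene raises the barrier by 0.2 kcal/mol in the conductor-like model and lowers it by 0.1 kcal/mol in SMD: both count as about the same as in the gas phase. Acetonitrile and toluene leave the barrier about where the other does, 0.3 kcal/mol apart, both in the conductor-like model. The charges are IAO charges. The labelled atoms are N1, C3 and C7 of the enamine and C9, C4 and C5 of the allyl arm; at them C7-C5 forms, N1-C9 breaks, C3-N1 and C9-C4 each rise to a double bond, and C7-C3 and C4-C5 each drop to a single bond. Signs aside, the labelled atoms bear about as much charge at the transition state as at the reactant end of the path. In every 100 steps computed alike whose labelled atoms bear about as much charge, signs aside, at the transition state, acetonitrile in the conductor-like model lowers the barrier in 48, raises it in 17 and leaves it about the same in 35: this step belongs to the 35 with about the same barrier; in SMD acetonitrile leaves this step's barrier about the same.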